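`O=[C:7]([CH:4]=[N+:1]=[N-:3])[CH2:8]c1ccncc1>>[N:3]#[N:1].O=[C:7]=[CH:4][CH2:8]c1ccncc1`

`O=[C:7]([CH:4]=[N+:1]=[N-:3])[CH2:8]C1OCCO1>>[N:3]#[N:1].O=[C:7]=[CH:4][CH2:8]C1OCCO1`

The two reactions shown share their class: either one, taken from left to right as drawn, is a Wolff rearrangement.

The 4-pyridyl member and the 1,3-dioxolan-2-yl member share their reacting core. On the left-hand side of each stands one molecule, in which the carbonyl carbon C7 is bonded to the methylene carbon C8 and to C4, and C4 carries the diazo unit N1 and N3. On the right-hand side of each stand two molecules: dinitrogen, made up of N1 and N3, and a ketene, in which C7 is doubly bonded to C4 and C4 is bonded to C8. The right-hand side has a bond that the left-hand side lacks: C8-C4 forms. Two bonds are gone: C8-C7 breaks, and C4-N1 breaks. C7-C4, drawn single on the left, rises to a double bond, and N1-N3, drawn double on the left, is drawn triple on the right. The one group that is changed is the substituent on C8: a six-membered ring holding one nitrogen in the 4-pyridyl member, a five-membered ring holding two oxygens in the 1,3-dioxolan-2-yl member, attached through the carbon bonded to both oxygens. On each side that group sits directly on C8, an atom whose bonds change, and it is next to C7 on the left and next to C4 on the right.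

Either member's reaction energy is a difference between the separate, relaxed molecules of the two sides: right-hand side less left-hand side; lower means more negative or less positive, and a lower member is named only where the two differ by more than 1.0 kcal/mol; the four reaction energies are electronic energies, computed at B3LYP-D3(BJ)/def2-SVP; reactants and products keep their gas-phase structures, and the solvent model is applied to these in a single-point calculation.

In the gas phase the 4-pyridyl member shows a reaction energy of -21.4 kcal/mol, the 1,3-dioxolan-2-yl member one of -23.7 kcal/mol; the two differ by 2.3 kcal/mol, with the 1,3-dioxolan-2-yl member the lower.

The 4-pyridyl member has a reaction energy of -18.7 kcal/mol in a conductor-like polarizable continuum model of acetonitrile, the 1,3-dioxolan-2-yl member one of -20.9 kcal/mol, so that the 1,3-dioxolan-2-yl member lies 2.2 kcal/mol lower.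

On paper, the 1,3-dioxolan-2-yl member's reaction forwards and the 4-pyridyl member's backwards add up to an exchange, whose energy is the 1,3-dioxolan-2-yl member's reaction energy less the 4-pyridyl member's.

From the gas phase to the conductor-like model of acetonitrile, +2.7 kcal/mol is the shift of the 4-pyridyl member's reaction energy and +2.8 kcal/mol that of the 1,3-dioxolan-2-yl member's; the difference was -2.3 kcal/mol and becomes -2.2 kcal/mol: a change of 0.1 kcal/mol.

From 108 reactions of this class 135 pairs were formed and counted: 0.6 kcal/mol is the median size of a difference's change, 2.5 kcal/mol that of a reaction energy's shift; in eight pairs out of ten the change is 1.0 kcal/mol or less; a lower member can be named in the gas phase in 63 pairs: in the conductor-like model of acetonitrile the same member is lower in 50, the other in none, and the call is too close in 13; this pair is one of the pairs counted for the class.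

For one more pair from the class, the difference in the gas phase is kept as the estimate in the conductor-like model of acetonitrile, with 1.0 kcal/mol either way covering eight cases out of ten; the ranking is kept in 50 of 63 ranked pairs; a difference changes by 0.6 kcal/mol in the median, a reaction energy on its own shifts by 2.5 kcal/mol: at least twice as much; agreement between the two settings is counted; the accuracy of the continuum model is a separate matter.

This pair: a change of 0.1 kcal/mol in the difference, within the 1.0 kcal/mol that covers eight pairs in ten; in the gas phase as in the conductor-like model of acetonitrile, the lower reaction energy belongs to the 1,3-dioxolan-2-yl member.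

How often such an estimate holds was counted on some computed cases of the class; for further cases it may hold less often.

With the geometries unchanged, a better level, ωB97M-V/def2-TZVP, gives gas-phase reaction energies of -32.8 kcal/mol for the 4-pyridyl member and -35.3 kcal/mol for the 1,3-dioxolan-2-yl member.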